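This discussion begins at the reactant end of the path, with two separate partners and every bond still as drawn. One partner, `O=C1CC[N+:8](=[CH2:7])[N-:1]1`, holds a five-membered ring with a carbonyl group, two methylene groups and two adjacent nitrogen atoms. N1 is bonded to the carbonyl carbon and to N8, and it bears the formal negative charge. N8 bears the formal positive charge and is double-bonded to C7, a methylene carbon outside the ring. The other partner, `FC(F)C[C:2]#[CH:3]`, is a terminal alkyne: C3 carries the hydrogen, and C2 carries a methylene group whose neighbouring carbon holds two fluorine atoms.

Drawn as a whole, the step reads `O=C1CC[N+:8](=[CH2:7])[N-:1]1.FC(F)C[C:2]#[CH:3]>>O=C1CC[N:8]2[CH2:7][CH:3]=[C:2](CC(F)F)[N:1]12`.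

As drawn, from left to right, this step is a 1,3-dipolar cycloaddition of an azomethine imine to an alkyne.

Two bonds form: C7-C3 and N1-C2. C7-N8 drops to a single bond. C3-C2, a triple bond in the alkyne, is drawn as a double bond in the product. The product, `O=C1CCN2CC=C(CC(F)F)N12`, has two five-membered rings fused through their two nitrogen atoms, and neither nitrogen atom bears a formal charge in that drawing. The structures alone leave two matters open: the place of the transition state on the path, and the order in which the two new bonds change.

For the discussion of the path, unless the sentence names something else, read every energy as electronic energy at B3LYP-D3(BJ)/def2-SVP in the gas phase and every barrier as measured from the complex of the two partners. In addition, by bond order is meant the Wiberg bond order in the IAO basis.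

The atoms to look at are C7 and C3, and N1 and C2. For these two pairs, the point at 24% of the stretch of the path in which the bonds change has an electronic energy at B3LYP-D3(BJ)/def2-SVP in the gas phase of 12.0 kcal/mol above the complex of the two partners, with 2.27 Å for C7-C3 (bond order 0.24), 2.47 Å for N1-C2 (0.15).

Where does the transition state lie? The transition state is reached at 32% of the stretch of the path in which the bonds change.

How high is the saddle point? The calculation gives a barrier of 12.9 kcal/mol in electronic energy above the complex of the two partners at B3LYP-D3(BJ)/def2-SVP in the gas phase. Beside it stands a barrier of 16.3 kcal/mol in electronic energy above the complex of the two partners at ωB97M-V/def2-TZVP//B3LYP-D3(BJ)/def2-SVP in the gas phase.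

How is the position of this transition state to be classed? Early or late is judged here by the bond orders: on average the two forming bonds have come 28% of their way at the transition state (early under 40%, late over 60%), which makes it early; the place on the way, in per cent of the stretch, is a second measure.

Past the saddle point, the bonds to watch remain C7-C3 and N1-C2. For this pair, the point at 51% of the stretch of the path in which the bonds change has an electronic energy at B3LYP-D3(BJ)/def2-SVP in the gas phase of 6.4 kcal/mol above the complex of the two partners, with 1.85 Å for C7-C3 (bond order 0.69), 2.22 Å for N1-C2 (0.41).

At 51% of that stretch the path is not yet at its end: the energy there lies 57.2 kcal/mol above the minimum at the product end of the path. The whole step has a reaction energy that comes to -50.8 kcal/mol in electronic energy between the minima at the two ends of the path at B3LYP-D3(BJ)/def2-SVP in the gas phase.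

Do the two new bonds change together or one after the other? Along the path C7-C3 changes before N1-C2.

At what place on the stretch is each of them half changed? C7-C3 is half changed at 40% of the stretch of the path in which the bonds change, and N1-C2 is half changed at 62% of that stretch.

As for the overall form of the profile, the path has a single stage.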